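`CC(C)(C)/[CH:8]=[CH:1]/[CH2:4][O:5][C:2](C(F)(F)F)=[NH:9]`

One bond has to form and one has to break: N9-C8 forms, O5-C4 breaks. I write that down and go on to the four bonds around them. C2-O5 rises to a double bond. C4-C1 rises to a double bond. N9-C2 drops to a single bond. C1-C8 drops to a single bond.

Now I check this against the structures. I start from `CC(C)(C)/[CH:8]=[CH:1]/[CH2:4][O:5][C:2](C(F)(F)F)=[NH:9]` and end at `CC(C)(C)[C@@H:8]([CH:1]=[CH2:4])[NH:9][C:2](C(F)(F)F)=[O:5]`. In the reactant I walk the chain N9, C2, O5, C4, C1, C8. That is six atoms in a row, with N9 at one end and C8 at the other. The tert-butyl group stands on C8, and the trifluoromethyl group stands on C2. As drawn, from left to right, this step is a [3,3]-sigmatropic rearrangement of an allylic imidate to an amide (the Overman type).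

The saddle point and the minima on both sides were optimised at B3LYP-D3(BJ)/def2-SVP. Every other level here is a single point on those geometries. At the saddle point the reacting atoms form a ring of six atoms, a chair.

So I have two questions. How high is this saddle point above the reactant? And how far does that number differ from level to level? I fix the convention now: barriers are counted from the reactant at its lowest located minimum; unless something else is named they are given in electronic energy, in the gas phase, at B3LYP-D3(BJ)/def2-SVP.

I take the shifts in order, and I start with the level that keeps the functional of the geometry and changes the basis set. Set against B3LYP-D3(BJ)/def2-SVP, B3LYP-D3(BJ)/def2-TZVP//B3LYP-D3(BJ)/def2-SVP moves the barrier, counted from the reactant at its lowest located minimum, by 0.7 kcal/mol, which counts as about the same, both in electronic energy in the gas phase. Now I change functional and basis set at once. Set against B3LYP-D3(BJ)/def2-SVP, ωB97X-D/6-311+G(d,p)//B3LYP-D3(BJ)/def2-SVP raises the barrier, counted from the reactant at its lowest located minimum, by 4.4 kcal/mol, both in electronic energy in the gas phase. I stay with that functional and take its other basis set. Set against B3LYP-D3(BJ)/def2-SVP, ωB97X-D/def2-SVP//B3LYP-D3(BJ)/def2-SVP raises the barrier, counted from the reactant at its lowest located minimum, by 6.8 kcal/mol, both in electronic energy in the gas phase.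

Those are the shifts. Next come the barriers themselves, in the same order of levels. The barrier in electronic energy above the reactant at its lowest located minimum in the gas phase, always with the saddle point and the minima on both sides as optimised at B3LYP-D3(BJ)/def2-SVP, comes to 29.9 kcal/mol at B3LYP-D3(BJ)/def2-SVP, 29.2 kcal/mol at B3LYP-D3(BJ)/def2-TZVP, 34.3 kcal/mol at ωB97X-D/6-311+G(d,p) and 36.6 kcal/mol at ωB97X-D/def2-SVP.

That leaves the product side. In the product, C8 carries the tert-butyl group, N9 and C1, and C1 is double-bonded to the methylene end C4. C2 carries the trifluoromethyl group, N9 and the double-bonded O5. What energy separates the two relaxed molecules? I go through the same levels again. The calculation opens with a reaction energy in electronic energy between the separate, relaxed molecules of the two sides at B3LYP-D3(BJ)/def2-SVP in the gas phase that comes to -18.3 kcal/mol. Next I write down a reaction energy in electronic energy between the separate, relaxed molecules of the two sides at B3LYP-D3(BJ)/def2-TZVP//B3LYP-D3(BJ)/def2-SVP in the gas phase that comes to -16.0 kcal/mol. Then comes a reaction energy in electronic energy between the separate, relaxed molecules of the two sides at ωB97X-D/6-311+G(d,p)//B3LYP-D3(BJ)/def2-SVP in the gas phase that comes to -18.6 kcal/mol. My final entry is a reaction energy in electronic energy between the separate, relaxed molecules of the two sides at ωB97X-D/def2-SVP//B3LYP-D3(BJ)/def2-SVP in the gas phase that comes to -19.8 kcal/mol.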